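Bonds to make and break in `CC(=O)N(C)C[CH2:7][N+:1]#[C-:9]>>CC(=O)N(C)C[CH2:7][C:9]#[N:1]`: C7-C9 forms, C7-N1 breaks. The step drawn here, read from left to right, is a rearrangement of an isocyanide to a nitrile. Left side first, the isocyanide. An amide nitrogen carries an acetyl group through its carbonyl carbon, a methyl group and a two-carbon chain. An unlabelled methylene carbon links that nitrogen to C7, a methylene carbon with two hydrogens. C7 is bonded to N1 of the isocyano group. N1 has a formal plus charge and a triple bond to C9. C9 has a formal minus charge and has N1 as its one partner. Right side, the nitrile: neither N1 nor C9 has a formal charge here. C7, still with its two hydrogens, carries C9, the carbon of a cyano group. C9 has a triple bond to N1, and N1 is the end atom of the molecule. The comparison is of electronic energies in the gas phase; each reaction energy is taken between the reactant and the product, each at its lowest located minimum; one set of geometries, optimised at B3LYP-D3(BJ)/def2-SVP, serves both levels. From B3LYP-D3(BJ)/def2-SVP to B3LYP-D3(BJ)/def2-TZVP this step's reaction energy goes from -20.2 kcal/mol to -21.6 kcal/mol; the shift is -1.4 kcal/mol. Within the class, over 192 counted steps, the shift has a median of -1.6 kcal/mol, eight of ten from -1.7 kcal/mol to -1.3 kcal/mol; this step is among those counted and lies inside that span. As to a further step of the class, the class's rule gives its reaction energy at B3LYP-D3(BJ)/def2-TZVP as the one at B3LYP-D3(BJ)/def2-SVP less 1.6 kcal/mol; the margin is 0.3 kcal/mol (how far the span above reaches from its median); the margin is on the shift between the two levels alone, not on how accurate either level is. This step by the rule: -20.2 kcal/mol less 1.6 kcal/mol comes to -21.8 kcal/mol; the value computed at B3LYP-D3(BJ)/def2-TZVP is -21.6 kcal/mol, 0.2 kcal/mol away, inside the margin.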